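Exam question: how high is the barrier of the step `C[C:1](=[CH2:4])[C:6](F)=[CH2:5].COC(=O)C[CH:3]=[O:7]>>COC(=O)C[C@H:3]1[CH2:5][C:6](F)=[C:1](C)[CH2:4][O:7]1`, and how far does that number differ from one level of theory to the next?

Two bonds have to be made, C5-C3 and C4-O7. In the same step C6-C1 rises to a double bond, while C5-C6, C1-C4 and C3-O7 each drop to a single bond. Reading the structures, the methylene end C5, attached to the fluorine-bearing C6, joins the carbonyl carbon C3. The other methylene end, C4, attached to the methyl-bearing C1, joins the carbonyl oxygen O7. The fluorine stays on C6, the methyl group stays on C1, and C3 keeps its side chain with the ester group. The product is a six-membered ring made of C3, C5, C6, C1, C4 and O7, with one double bond left in it.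

The step drawn here, read from left to right, is a hetero-Diels-Alder reaction of a diene with a heterodienophile.

At the saddle point the reacting atoms form a ring of six atoms, and its shape is endo. This saddle point and the minima on both sides were optimised at B3LYP-D3(BJ)/def2-SVP, and every other level named here is a single point on those geometries. Two questions are open. Which way does the barrier shift at each of the other levels, and by how much? What is the barrier itself at each of them?

For the energies, the level is B3LYP-D3(BJ)/def2-SVP in the gas phase, the energies are given in electronic energy and a barrier is counted from the separated molecules, unless something else is named.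

Take the shifts in turn. The opening level differs from the geometry's own in its basis set alone. With B3LYP-D3(BJ)/def2-SVP as the reference, B3LYP-D3(BJ)/def2-TZVP//B3LYP-D3(BJ)/def2-SVP gives a barrier, counted from the separated molecules, that is 3.8 kcal/mol higher, in electronic energy in the gas phase. The second level differs in its basis set and also carries no dispersion term. With B3LYP-D3(BJ)/def2-SVP as the reference, B3LYP/6-31G(d)//B3LYP-D3(BJ)/def2-SVP gives a barrier, counted from the separated molecules, that is 6.4 kcal/mol higher, in electronic energy in the gas phase. The third has another functional on the geometry's own basis set. With B3LYP-D3(BJ)/def2-SVP as the reference, ωB97X-D/def2-SVP//B3LYP-D3(BJ)/def2-SVP gives a barrier, counted from the separated molecules, that is 3.1 kcal/mol higher, in electronic energy in the gas phase. The fourth has that same functional on another basis set. With B3LYP-D3(BJ)/def2-SVP as the reference, ωB97X-D/6-311+G(d,p)//B3LYP-D3(BJ)/def2-SVP gives a barrier, counted from the separated molecules, that is 5.1 kcal/mol higher, in electronic energy in the gas phase.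

Now the barriers themselves, in the same sequence, beginning from the reference. The step has an 18.7 kcal/mol barrier at B3LYP-D3(BJ)/def2-SVP in the gas phase, in electronic energy, above the separated molecules. Beside it stands a 22.5 kcal/mol barrier at B3LYP-D3(BJ)/def2-TZVP//B3LYP-D3(BJ)/def2-SVP in the gas phase, in electronic energy, above the separated molecules. The next entry is a 25.1 kcal/mol barrier at B3LYP/6-31G(d)//B3LYP-D3(BJ)/def2-SVP in the gas phase, in electronic energy, above the separated molecules. Then comes a 21.8 kcal/mol barrier at ωB97X-D/def2-SVP//B3LYP-D3(BJ)/def2-SVP in the gas phase, in electronic energy, above the separated molecules. The series closes with a 23.8 kcal/mol barrier at ωB97X-D/6-311+G(d,p)//B3LYP-D3(BJ)/def2-SVP in the gas phase, in electronic energy, above the separated molecules.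

What of the energy of the whole step, from the two starting molecules to the ring? The reference stands at a reaction energy of -30.2 kcal/mol at B3LYP-D3(BJ)/def2-SVP in the gas phase, in electronic energy, between the separate, relaxed molecules of the two sides. The same sequence of levels continues with a reaction energy of -23.1 kcal/mol at B3LYP-D3(BJ)/def2-TZVP//B3LYP-D3(BJ)/def2-SVP in the gas phase, in electronic energy, between the separate, relaxed molecules of the two sides. Next comes a reaction energy of -24.2 kcal/mol at B3LYP/6-31G(d)//B3LYP-D3(BJ)/def2-SVP in the gas phase, in electronic energy, between the separate, relaxed molecules of the two sides. Then there is a reaction energy of -35.6 kcal/mol at ωB97X-D/def2-SVP//B3LYP-D3(BJ)/def2-SVP in the gas phase, in electronic energy, between the separate, relaxed molecules of the two sides. The series closes with a reaction energy of -29.8 kcal/mol at ωB97X-D/6-311+G(d,p)//B3LYP-D3(BJ)/def2-SVP in the gas phase, in electronic energy, between the separate, relaxed molecules of the two sides.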